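`N#CC[N:3]=[N+:9]=[N-:5].[CH:4]#[CH:6]`

Student: When the azide adds to acetylene, what happens to the bonds along the way, and how high is the hill?

Start with what has to be made. Two bonds are new: N3-C4 forms, and N5-C6 forms. Nothing is cut outright. The azide is `N#CC[N:3]=[N+:9]=[N-:5]`, and its three nitrogens stand in a row: N3 carries the methylene group that leads on to the cyano group, N9 is the middle atom with the formal positive charge, and N5 is the outer atom with the formal negative charge. The other molecule is acetylene, `[CH:4]#[CH:6]`, with C4 and C6 joined by a triple bond. The product is `N#CC[n:3]1[n:9][n:5][cH:6][cH:4]1`. In it N3, N9, N5, C6 and C4 make up a ring of five atoms, and the methylene group still hangs on N3. So each end of the azide takes one carbon of the alkyne, and the reacting atoms already form a ring of five at the transition state.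

That leaves several things open, and the drawings alone do not settle them. Is there a stop along the way? Where on the path does the top of the hill lie? How far has each of the two new bonds come at that top? And how high is the top?

Two conventions come in here, so that every number has a meaning. For the bonds, by bond order is meant the Wiberg bond order in the IAO basis, by charge the IAO charge. For the energies, what follows is electronic energy at B3LYP-D3(BJ)/def2-SVP in the gas phase wherever nothing else is named, with each barrier counted from the complex of the two partners.

Take the question of a stop to begin with: the path runs in one stage. There is then a single summit to look for, and the calculation finds that the transition state lies at 31% of the stretch of the path in which the bonds change. Judged by how far the bond changes have come, the transition state is early.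

Now look at the molecule on that summit, and keep your eye on the two gaps between the ends of the azide and the two carbons. The calculation gives that at 31% of the stretch of the path in which the bonds change the electronic energy at B3LYP-D3(BJ)/def2-SVP in the gas phase is 16.9 kcal/mol above the complex of the two partners, with N3-C4 at 2.21 Å (bond order 0.27), N5-C6 at 2.16 Å (0.31). Which of the two gaps has closed further by the measure of bond change? Here N5-C6 and N3-C4 are about equally far along at the transition state.

The height of the summit is the barrier you asked about. Along this path the calculation gives a barrier of 16.9 kcal/mol in electronic energy above the complex of the two partners at B3LYP-D3(BJ)/def2-SVP in the gas phase. A second energy on the same geometries gives a barrier of 21.2 kcal/mol in electronic energy above the complex of the two partners at ωB97M-V/def2-TZVP//B3LYP-D3(BJ)/def2-SVP in the gas phase.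

What remains is the far side of the hill. Go on toward the product end and look once again at the same two contacts, which are by then the two ring bonds that join the nitrogens to the carbons, and at the energy that goes with them. Close to the end of the path, at 98% of the stretch of the path in which the bonds change the electronic energy at B3LYP-D3(BJ)/def2-SVP in the gas phase is -60.4 kcal/mol above the complex of the two partners, with N3-C4 at 1.47 Å (bond order 1.16), N5-C6 at 1.40 Å (1.27).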